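The bonds that have to be made and broken stand in the reaction as drawn: `COC(=O)[c:4]1[n:5][cH:6][cH:1][n:7][n:11]1.C[Se][CH:9]=[CH2:2]>>COC(=O)[C@:4]12[N:5]=[CH:6][C@H:1]([N:7]=[N:11]1)[C@H:9]([Se]C)[CH2:2]2`. As drawn, from left to right, this step is a Diels-Alder reaction of an azine with an alkene or allene.

Two bonds form, C4-C2 and C1-C9, and each joins a carbon of the ring in `COC(=O)[c:4]1[n:5][cH:6][cH:1][n:7][n:11]1` to a carbon of the alkene `[CH2:2]=[CH:9][Se]C`. The drawing has no bond that breaks outright; what is lost are multiple bonds. The ring is six-membered, with three carbons and three nitrogens, and its atoms run C4, N5, C6, C1, N7, N11. C4 carries the methyl ester group and C1 carries a hydrogen. In the alkene, C9 carries a hydrogen and the methylseleno group, and C2 is the methylene end. The new bond C4-C2 ties the ester-bearing carbon to the methylene end, and the new bond C1-C9 ties C1 to the selenium-bearing carbon. The product `COC(=O)[C@:4]12[CH2:2][C@@H:9]([Se]C)[C@H:1]([CH:6]=[N:5]1)[N:7]=[N:11]2` is a single bicyclic molecule with C4 and C1 as bridgeheads, linked by three bridges of two atoms each: N11 and N7, N5 and C6, C2 and C9. C2-C9 drops to a single bond. N11-N7 rises to a double bond. N5-C6 rises to a double bond. C4-N11, N7-C1, C4-N5 and C6-C1 each drop to a single bond. C4, C1 and C9 are drawn as stereocentres.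

The class is one in which two molecules become one; each reaction energy is the difference between the separate, relaxed molecules of the two sides: what the product side has, less what the reactant side has; geometries, harmonic frequencies and energies are all computed at B3LYP-D3(BJ)/def2-SVP in the gas phase. This step has an electronic reaction energy of -17.4 kcal/mol; with zero-point energy it stands at -13.5 kcal/mol: a correction of +3.9 kcal/mol. The correction is a change in zero-point energy, the energy that every vibration keeps even at absolute zero: two molecules end as one, so free motion has turned into further vibrations, and the product side holds more zero-point energy. Taking every class together, over 22,029 computed steps in which two molecules become one, none larger than 28 non-hydrogen atoms, the median of the corrections is +4.5 kcal/mol and four in five fall between +3.4 kcal/mol and +5.6 kcal/mol; for a step whose class is not counted, that gives: electronic reaction energy plus 4.5 kcal/mol, margin 1.1 kcal/mol. That count is mostly of cycloadditions, though, and a whole class of any kind can lie outside its margin. Counting this class alone, 586 steps give a median correction of +4.1 kcal/mol, four in five between +3.6 kcal/mol and +4.6 kcal/mol; the step told here stands inside that range. For a further step of the class: add 4.1 kcal/mol to its electronic reaction energy to obtain the one with zero-point energy; margin 0.5 kcal/mol, as far as that range reaches from the median; the margins told here describe the correction's spread, not the reaction energy's accuracy. For this step the coarser estimate is -12.9 kcal/mol, the computed value -13.5 kcal/mol: 0.6 kcal/mol away, inside the coarser rule's margin of 1.1 kcal/mol. The class's rule yields -17.4 kcal/mol plus 4.1 kcal/mol, that is -13.3 kcal/mol, and leaves 0.2 kcal/mol to the computed -13.5 kcal/mol: inside the class's margin of 0.5 kcal/mol; here the class's rule comes nearer.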